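The formyl member: `C[S@:3]([CH2:9][C:5](C=O)=[CH2:6])=[O:7]>>C[S:3][O:7][CH2:6][C:5](C=O)=[CH2:9]`. The 3-fluorophenyl member: `C[S@@:3]([CH2:9][C:5](c1cccc(F)c1)=[CH2:6])=[O:7]>>C[S:3][O:7][CH2:6][C:5](c1cccc(F)c1)=[CH2:9]`. The pair shown is made of two reactions of a single class: each time, from left to right as drawn, a [2,3]-sigmatropic rearrangement of an allylic sulfoxide or selenoxide (the Mislow-Evans type).

One group separates the two reactions: C5 carries a formyl group in the formyl member and a 3-fluorophenyl group in the 3-fluorophenyl member. On the left-hand side of each reaction stands an allylic sulfoxide: S3 holds a methyl group, O7 and the methylene carbon C9, C9 is joined to C5, and C5 is double-bonded to the terminal methylene carbon C6. On the right-hand side, S3 holds the methyl group and O7, O7 is bonded to C6, C6 is bonded to C5, and C5 is double-bonded to the terminal methylene carbon C9.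

In both members, the new bond on the right-hand side is C6-O7, and C9-S3 is lost. S3-O7 drops to a single bond, C6-C5 drops to a single bond, and C5-C9 rises to a double bond.

The changed group sits on C5 on both sides of each reaction. C5 is itself an atom whose bonds change, and it stands next to C6 and C9. The formyl carbon and one ring carbon of the 3-fluorophenyl group are the atoms bonded to C5; the fluorine stands further off on the ring.

At neither level is a structure relaxed again: reactants and products stand as optimised at B3LYP-D3(BJ)/def2-SVP; gas phase and electronic energy are common to the four reaction energies; for both members the reaction energy is taken between the reactant and the product, each at its lowest located minimum, right-hand side less left-hand side; lower means further towards the negative; at 1.0 kcal/mol or less apart, two reaction energies are too close to call. The reaction energies at M06-2X/def2-TZVP are 1.6 kcal/mol (the formyl member) and -1.5 kcal/mol (the 3-fluorophenyl member): a difference of 3.1 kcal/mol, and the 3-fluorophenyl member lies lower. At ωB97M-V/def2-TZVP the reaction energy of the formyl member is 3.5 kcal/mol and that of the 3-fluorophenyl member 0.6 kcal/mol; the two differ by 2.9 kcal/mol, with the 3-fluorophenyl member the lower. On paper, the 3-fluorophenyl member's reaction forwards and the formyl member's backwards add up to an exchange, whose energy is the 3-fluorophenyl member's reaction energy less the formyl member's. The formyl member's reaction energy shifts by +1.9 kcal/mol between M06-2X/def2-TZVP and ωB97M-V/def2-TZVP; the 3-fluorophenyl member's shifts by +2.1 kcal/mol: the difference goes from -3.1 kcal/mol to -2.9 kcal/mol, a change of 0.2 kcal/mol. Within the class (155 counted pairs from 130 reactions), a pair's difference changes by a median of 0.3 kcal/mol, against 1.7 kcal/mol for a reaction energy alone, both as sizes; in eight pairs out of ten the change is 0.5 kcal/mol or less; ranking is possible at M06-2X/def2-TZVP for 96 pairs: at ωB97M-V/def2-TZVP the ranking comes out the same in 83, opposite in none, too close to call in 13; this pair is one of the pairs counted for the class. Looking ahead to the next pair of this class, the difference at M06-2X/def2-TZVP is kept as the estimate at ωB97M-V/def2-TZVP, with 0.5 kcal/mol either way covering eight cases out of ten; the lower member stays the lower in 83 of 96 pairs that can be ranked; single reaction energies are shifted at least twice as much, 1.7 kcal/mol against 0.3 kcal/mol in the median; whether either level is right in itself, these counts do not say. Held against that rule, this pair's difference changes by 0.2 kcal/mol, within the rule's 0.5 kcal/mol; at M06-2X/def2-TZVP as at ωB97M-V/def2-TZVP, the lower reaction energy belongs to the 3-fluorophenyl member.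

How often such an estimate holds was counted on some computed cases of the class; for further cases it may hold less often.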